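`CO[C:3](=[O:5])[N-:2][N+:4]#[C:6]c1ccc(C(F)(F)F)cc1>>CO[c:3]1[o:5][c:6](-c2ccc(C(F)(F)F)cc2)[n:4][n:2]1`

`CO[C:3](=[O:5])[N-:2][N+:4]#[C:6]C(F)(F)F>>CO[c:3]1[o:5][c:6](C(F)(F)F)[n:4][n:2]1`

One class holds both reactions shown: taken from left to right as drawn, either one is a ring closure of an N-acyl nitrile imine to a 1,3,4-oxadiazole.

Same in both reactions: the chain O5, C3, N2, N4, C6, with a methoxy group on C3. On the left-hand side this chain is open. C3 is a carbonyl carbon, double-bonded to O5 and single-bonded to N2; N2 carries the formal negative charge, N4 carries the formal positive charge, and N4 is triple-bonded to C6. The right-hand side holds a five-membered ring, the oxadiazole, and no formal charges. The new bond is C6-O5, and it closes the ring. No bond is drawn as broken. What is gone is bond order, so write the ring with localised double bonds and compare. C3-O5 drops to a single bond. N2-C3 rises to a double bond. C6-N4 drops to a double bond.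

The one changed group sits on C6, an atom whose bonds change, and it sits there on both sides. In the 4-(trifluoromethyl)phenyl member it is a 4-(trifluoromethyl)phenyl group, bonded to C6 through a ring carbon. Its trifluoromethyl end stands on the ring position opposite that carbon. In the trifluoromethyl member it is a trifluoromethyl group, bonded to C6 through its own carbon.

Both reaction energies are defined alike: the difference between the reactant and the product, each at its lowest located minimum, with the left-hand side subtracted; structures are not part of the comparison: reactants and products are those of B3LYP-D3(BJ)/def2-SVP, and so are the harmonic frequencies; lower means further towards the negative; at 1.0 kcal/mol or less apart, two reaction energies are too close to call; neither the level nor the medium changes: each number is a reaction energy at B3LYP-D3(BJ)/def2-SVP in the gas phase; each free energy is that of ideal gases at 1 atm and 298.15 K.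

In electronic energy the 4-(trifluoromethyl)phenyl member shows a reaction energy of -24.8 kcal/mol, the trifluoromethyl member one of -25.7 kcal/mol: too close to call, the difference being 0.9 kcal/mol.

In free energy, -21.0 kcal/mol is computed as the reaction energy of the 4-(trifluoromethyl)phenyl member, -22.3 kcal/mol as that of the trifluoromethyl member; the trifluoromethyl member's reaction energy is the lower of the two, by 1.3 kcal/mol.

The difference, the trifluoromethyl member's reaction energy less the 4-(trifluoromethyl)phenyl member's, is what a formal exchange would cost or give: the trifluoromethyl member's reaction forwards together with the 4-(trifluoromethyl)phenyl member's backwards.

As the kind of energy changes, the 4-(trifluoromethyl)phenyl member's reaction energy shifts by +3.8 kcal/mol, the trifluoromethyl member's by +3.4 kcal/mol; the difference between the two changes by 0.4 kcal/mol, from -0.9 kcal/mol to -1.3 kcal/mol.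

For 56 counted pairs from 53 reactions of the class, the median sizes are 3.7 kcal/mol for the shift of a reaction energy and 0.3 kcal/mol for the change of a difference; in eight pairs out of ten the change stays at 0.7 kcal/mol or less; of 30 pairs with a lower member in electronic energy, that member is still the lower in free energy in 29, the other one in none, and the call is too close in 1; this pair is one of the pairs counted for the class.

If a pair is a new one of this class, the difference in electronic energy is kept as the estimate in free energy, with 0.7 kcal/mol either way covering eight cases out of ten; in 29 of the 30 ranked pairs the lower member stays the same; single reaction energies are shifted at least twice as much, 3.7 kcal/mol against 0.3 kcal/mol in the median; whether the harmonic treatment is right in itself, these counts do not say.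

Carried over unchanged, this pair's difference would be off by 0.4 kcal/mol, within the 0.7 kcal/mol allowed; and a ranking is possible in free energy (the trifluoromethyl member lower) but not in electronic energy.

How often such an estimate holds was counted on some computed cases of the class; for further cases it may hold less often.

With the geometries unchanged, a better level, ωB97M-V/def2-TZVP, gives electronic reaction energies of -34.9 kcal/mol for the 4-(trifluoromethyl)phenyl member and -36.3 kcal/mol for the trifluoromethyl member.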